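Let us start with the bonds. In `O=[CH:5][O:3][NH:1][NH2:7]` you have to make C5-H7, a new bond, while N7-H7 breaks and C5-O3 breaks. Read the chain with me: the formyl carbon C5 hangs on O3, O3 on N1, N1 on N7, and N7 carries H7. What leaves? C5 takes H7 with it and goes off as `O=[CH2:5]`. What stays? The atoms N7, N1 and O3 stay joined as `[H]/[N:7]=[NH+:1]\[O-:3]`, drawn with a positive formal charge on N1 and a negative one on O3. In the drawing N1-N7 rises to a double bond.

How do the reacting atoms meet? H7 sits at one end of the chain and C5 at the other, so the chain has to close on itself. At the saddle point the reacting atoms C5, O3, N1, N7 and H7 form a ring of five atoms.

Now you need an energy, and an energy always belongs to a level. Here is the convention for this case: unless something else is named, an energy here is an electronic energy at B3LYP-D3(BJ)/def2-SVP in the gas phase, and a barrier is counted from the minimum at the reactant end of the path. The saddle point and the minima on both sides of it were optimised at that level, and every other level you will hear about is a single point on those same structures.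

Two questions are open. How high is the barrier at the geometry's own level? And how far does the number differ once another level is put on these structures?

For the climb from `NNOC=O` the optimisation level yields a 63.2 kcal/mol barrier in electronic energy above the minimum at the reactant end of the path at B3LYP-D3(BJ)/def2-SVP in the gas phase. For the products against the reactant you get a reaction energy in electronic energy between the minima at the two ends of the path at B3LYP-D3(BJ)/def2-SVP in the gas phase that comes to 16.6 kcal/mol.

Next take the level with the closest name. It returns a 63.9 kcal/mol barrier in electronic energy above the minimum at the reactant end of the path at B3LYP/def2-SVP//B3LYP-D3(BJ)/def2-SVP in the gas phase. What is the shift? Set against B3LYP-D3(BJ)/def2-SVP, B3LYP/def2-SVP//B3LYP-D3(BJ)/def2-SVP moves the barrier, counted from the minimum at the reactant end of the path, by 0.7 kcal/mol, which counts as about the same, both in electronic energy in the gas phase. Across the step this level has a reaction energy in electronic energy between the minima at the two ends of the path at B3LYP/def2-SVP//B3LYP-D3(BJ)/def2-SVP in the gas phase that comes to 16.1 kcal/mol.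

Then comes the remaining level, which differs in name on both sides of the slash. Here the calculation finds a 72.3 kcal/mol barrier in electronic energy above the minimum at the reactant end of the path at M06-2X/def2-TZVP//B3LYP-D3(BJ)/def2-SVP in the gas phase. Between the two ends of the path it has a reaction energy in electronic energy between the minima at the two ends of the path at M06-2X/def2-TZVP//B3LYP-D3(BJ)/def2-SVP in the gas phase that comes to 22.0 kcal/mol. And the shift in the barrier? Set against B3LYP-D3(BJ)/def2-SVP, M06-2X/def2-TZVP//B3LYP-D3(BJ)/def2-SVP raises the barrier, counted from the minimum at the reactant end of the path, by 9.1 kcal/mol, both in electronic energy in the gas phase.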